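I begin at the reactant end. Every bond still stands as drawn, and I read the drawing: `C1CC1[NH2+:3][BH3-:8].COC(=O)OC[CH:6]=[O:5]>>C1CC1[NH:3][BH2:8].COC(=O)OC[CH2:6][OH:5]`. The step drawn here, read from left to right, is a transfer of two hydrogens from an amine borane to a carbonyl group.

The first molecule is `[BH3-:8][NH2+:3]C1CC1`. It has a three-membered carbon ring, and one ring carbon is bonded to N3. N3 is bonded to B8. N3 carries a formal plus charge, B8 a formal minus charge. N3 bears two hydrogens, and H3 is one of them. B8 bears three hydrogens, and H8 is one of them.

The second molecule is `COC(=O)OC[CH:6]=[O:5]`. Two carbonyl groups stand in it. The one that reacts as drawn is at the chain end, where C6 holds O5 by a double bond and carries one hydrogen.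

Now the changes, atom by atom. H8 leaves B8 and lands on C6: B8-H8 breaks, H8-C6 forms. H3 leaves N3 and lands on O5: H3-N3 breaks, H3-O5 forms. That makes two bonds that form and two that break. C6-O5 drops to a single bond. On the right, `BNC1CC1` has lost both formal charges, and `COC(=O)OC[CH2:6][OH:5]` holds a hydroxyl group on O5.

I have four bonds to follow. I fix my terms. The bond orders are of Wiberg's kind, in the IAO basis. Unless the sentence names something else, read every energy as electronic energy at B3LYP-D3(BJ)/def2-SVP in the gas phase and every barrier as measured from the complex of the two partners.

Where does the transition state lie? The transition state comes at 44% of the stretch of the path in which the bonds change. Now the four bonds on H3 and H8. Once 44% of the stretch of the path in which the bonds change lies behind, the electronic energy at B3LYP-D3(BJ)/def2-SVP in the gas phase has come to 8.6 kcal/mol above the complex of the two partners; H3-O5 measures 1.39 Å (bond order 0.28), H8-C6 measures 1.36 Å (0.44), H3-N3 measures 1.14 Å (0.60), B8-H8 measures 1.39 Å (0.49).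

How high is the barrier? The calculation finds an 8.6 kcal/mol barrier at B3LYP-D3(BJ)/def2-SVP in the gas phase, in electronic energy, above the complex of the two partners. Beside it stands a 13.1 kcal/mol barrier at ωB97M-V/def2-TZVP//B3LYP-D3(BJ)/def2-SVP in the gas phase, in electronic energy, above the complex of the two partners.

How far have the four bonds come on average at the transition state? Early or late is judged here by the bond orders: on average the four forming and breaking bonds have come 39% of their way at the transition state (early under 40%, late over 60%), which makes it early; the place on the way, in per cent of the stretch, is a second measure.

Do H3-O5 and H3-N3 change as a pair, or one after the other? Along the path H3-O5 and H3-N3 change together.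

And H8, between B8 and C6: where is each of its bonds half changed? B8-H8 is half changed at 44% of the stretch of the path in which the bonds change. H8-C6 is half changed at 45% of that stretch.

How does B8-H8 compare with the two bonds on H3 at the transition state? At the transition state, H3-N3 is less advanced than B8-H8. At the transition state, H3-O5 is less advanced than B8-H8. The path has a single stage.

Next I look at H3 and H8 again, past the transition state. Once 76% of the stretch of the path in which the bonds change lies behind, the electronic energy at B3LYP-D3(BJ)/def2-SVP in the gas phase has come to 7.9 kcal/mol below the complex of the two partners; H3-O5 measures 0.98 Å (bond order 0.75), H8-C6 measures 1.12 Å (0.83), H3-N3 measures 1.69 Å (0.12), B8-H8 measures 1.73 Å (0.11). At 76% of that stretch the path is not yet at its end: the energy there lies 12.6 kcal/mol above the minimum at the product end of the path. The calculation puts the whole step at a reaction energy of -20.5 kcal/mol at B3LYP-D3(BJ)/def2-SVP in the gas phase, in electronic energy, between the minima at the two ends of the path.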